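A: The forecaster could see the structures, the bonds that change, the level and the medium. It could see no number of the calculation. The step it was shown is `CCC[C:2](=[O:6])[C:4](C)=[C:1](C)[CH3:8]>>CCC/[C:2]([OH:6])=[C:4](\C)[C:1](C)=[CH2:8]`.

B: What can be read off that drawing?

A: C2 carries the carbonyl oxygen O6 and a propyl group, and it is joined to C4. C4 carries a methyl group and is double-bonded to C1. C1 bears two methyl groups, and one of them is C8, which holds H8. On the right, H8-O6 forms and H8-C8 breaks. C8-C1 and C4-C2 each rise to a double bond, while C1-C4 and C2-O6 each drop to a single bond.

B: And the class of the step?

A: The step drawn here, read from left to right, is a [1,5] sigmatropic shift of hydrogen from a methyl group, cis to the carbonyl group, to the oxygen of an enone or enal, giving a dienol.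

B: What did the forecaster make of it, with only those structures in hand?

A: The forecaster reasoned that a keto form should lie below its enol form, so that the step should run uphill. The forecaster concluded that an uphill step should have a transition state resembling the product. That would mean a strongly stretched H8-C8 and an H8-O6 close to formed.

B: And the barrier?

A: The forecaster argued that the hydrogen would have to bridge two atoms kept apart by the chain. The methyl groups on C1 and C4 were thought to force a twist of that chain. The forecaster expected a high barrier and a late transition state.

B: Now the calculation. Where do the two ends of the path stand?

A: The level is ωB97M-V/def2-TZVP//B3LYP-D3(BJ)/def2-SVP in the gas phase, the energies are given in free energy (harmonic, 1 atm) and a barrier is counted from the minimum at the reactant end of the path, unless something else is named. Between the ends stands a reaction energy of 10.0 kcal/mol between the minima at the two ends of the path, in free energy (harmonic, 1 atm) at ωB97M-V/def2-TZVP//B3LYP-D3(BJ)/def2-SVP in the gas phase.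

B: How high is the saddle point?

A: The profile has a barrier that comes to 27.5 kcal/mol above the minimum at the reactant end of the path, in free energy (harmonic, 1 atm) at ωB97M-V/def2-TZVP//B3LYP-D3(BJ)/def2-SVP in the gas phase. The blind forecast of 42.0 kcal/mol for the barrier in free energy (harmonic, 1 atm) above the minimum at the reactant end of the path at ωB97M-V/def2-TZVP//B3LYP-D3(BJ)/def2-SVP in the gas phase turned out 14.5 kcal/mol too high.

B: Take the breaking bond next.

A: The optimised structure has an H8-C8 distance of 1.10 Å at the reactant end of the path, against an H8-C8 distance of 1.40 Å at the transition state. The forecast of 1.38 Å for H8-C8 turned out 0.02 Å too short, which counts as a hit.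

B: And the forming bond?

A: In the calculation we find an H8-O6 distance of 0.97 Å at the product end of the path, against an H8-O6 distance of 1.23 Å at the transition state. The forecast of 1.22 Å for H8-O6 turned out 0.01 Å too short, which counts as a hit.

B: What about the path itself, and the bonds along it?

A: The path has a single stage. For what comes now, by bond order is meant the Wiberg bond order in the IAO basis, by charge the IAO charge, at B3LYP-D3(BJ)/def2-SVP. The saddle point carries an H8-O6 bond order of 0.43 at the transition state and an H8-C8 bond order of 0.42.

B: And the bonds of the carbon chain and the carbonyl group?

A: The chain shows a C8-C1 bond order of 1.36, a C1-C4 bond order of 1.36 and a C4-C2 bond order of 1.35. The carbonyl group has a C2-O6 bond order of 1.39.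

B: Where does the charge sit on the atoms that handle the hydrogen?

A: H8 has a charge of 0.16 e on H8 at the reactant end of the path, against a charge of 0.27 e on H8 at the transition state. C8 has a charge of -0.39 e on C8 at the reactant end of the path, against a charge of -0.47 e on C8 at the transition state. O6 has a charge of -0.43 e on O6 at the reactant end of the path, against a charge of -0.44 e on O6 at the transition state.

B: How far along is the transition state, then?

A: H8-O6 has made 53% of its change in bond order, and H8-C8 has made 57% of its change in bond order. The two forming and breaking bonds have made 55% of their change in bond order on average, with a synchronicity of 0.96 at the transition state. At the transition state, H8-C8 and H8-O6 are about equally far along. The blind forecast that the transition state would be late does not hold: the transition state is central.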